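In `CCC(=O)[C:6]1=[C:3](C(F)(F)F)[N:2](C)[C:5](=[O:1])[C:7]1=O>>CCC(=O)[C:6](/[C:3](C(F)(F)F)=[N:2]/C)=[C:7]=O.[C-:5]#[O+:1]` two bonds have to be broken, N2-C5 and C5-C7, and both of them end at C5. As drawn, from left to right, this step is a loss of carbon monoxide from a pyrrole-2,3-dione to an imidoylketene. The reactant holds a ring of five atoms, joined in the sequence N2, C3, C6, C7, C5 and back to N2. N2 carries a methyl group and is bonded to C3 and to C5. C5 is an amide carbonyl carbon, double-bonded to O1. Its ring neighbour C7 is a ketone carbonyl carbon with an oxygen of its own, and C7 is bonded to C6. C6 is joined by a double bond to C3. C3 carries the trifluoromethyl group, and C6 carries a propanoyl group, whose carbonyl carbon stands outside the ring. The departure of C5 with O1 opens the ring to a chain. C5 and O1 leave as a separate diatomic molecule, in which C5-O1 is a triple bond. In the chain, N2-C3 rises to a double bond, giving an imine with the methyl group on N2 and the trifluoromethyl group on C3. C6-C3 drops to a single bond, and C7-C6 rises to a double bond. C7 now bears double bonds to C6 and to its oxygen, and C6 bears the propanoyl group and C3. Measured from the reactant at its lowest located minimum, the two barriers share one level, B3LYP-D3(BJ)/def2-SVP in the gas phase, which also gave geometries and harmonic frequencies; in this class one molecule passes through the saddle point. The zero-point energy is the vibrational energy left at absolute zero; the saddle point's share less the starting point's is added to the electronic barrier. With zero-point energy the barrier of this step reads 40.7 kcal/mol, in electronic energy 43.9 kcal/mol: they differ by the correction, -3.2 kcal/mol. 220 steps counted for the class: a median correction of -3.5 kcal/mol, four in five between -3.7 kcal/mol and -3.2 kcal/mol; this step's correction lies at the upper end of that range. With 3.5 kcal/mol taken off, the electronic barrier met the barrier with zero-point energy within 0.3 kcal/mol in at least four of five counted steps; the same serves for a further step of the class. Checked on this step itself: 40.4 kcal/mol from the rule, 40.7 kcal/mol from the calculation, a distance of 0.3 kcal/mol, inside the margin.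

How often such an estimate holds was counted on some computed cases of the class; for further cases it may hold less often.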